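The bonds to make and break can be read off this drawing: `F[Si:7](F)(F)[CH2:2]/[CH:8]=[CH:1]/c1ccc(Cl)cc1>>F[Si:7](F)(F)[C@@H:1](c1ccc(Cl)cc1)[CH:8]=[CH2:2]`. What do you see? Si7-C1 has to form and Si7-C2 has to break. As drawn, from left to right, this step is a 1,3-silyl shift of an allylsilane.

Now walk along the structures with me. On the left, the silicon carries three fluorines and is bonded to the methylene carbon C2; C2 is joined to C8, and C8 is double-bonded to C1, which bears the chlorophenyl ring. On the right, the same silicon with its three fluorines is bonded to C1, and C1 still bears that ring. So what happens to the chain in between? C2-C8 rises to a double bond, and C8-C1 drops to a single bond.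

The saddle point and the minima on both sides were optimised at B3LYP-D3(BJ)/def2-SVP, and every other level you meet here is a single point on those geometries. Three questions are open. How high is the barrier at the geometry's own level? What do the other levels give for this one saddle point? And how far does each stand from the geometry's own level?

The setting, unless another is named: electronic energy, B3LYP-D3(BJ)/def2-SVP, the gas phase; a barrier is measured from the reactant at its lowest located minimum. In the calculation, carrying the silicon across the chain costs a 47.4 kcal/mol barrier at B3LYP-D3(BJ)/def2-SVP in the gas phase, in electronic energy, above the reactant at its lowest located minimum. Now take the dispersion term out of the energy at the same geometries. That single point comes to a 49.5 kcal/mol barrier at B3LYP/def2-SVP//B3LYP-D3(BJ)/def2-SVP in the gas phase, in electronic energy, above the reactant at its lowest located minimum. Next, with another functional and another basis set, comes a 47.6 kcal/mol barrier at ωB97M-V/def2-TZVP//B3LYP-D3(BJ)/def2-SVP in the gas phase, in electronic energy, above the reactant at its lowest located minimum.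

And the two ends of the step, how do they lie against each other? At the geometry's own level you have a 6.0 kcal/mol reaction energy at B3LYP-D3(BJ)/def2-SVP in the gas phase, in electronic energy, between the reactant and the product, each at its lowest located minimum. Beside it stands an 8.5 kcal/mol reaction energy at B3LYP/def2-SVP//B3LYP-D3(BJ)/def2-SVP in the gas phase, in electronic energy, between the reactant and the product, each at its lowest located minimum. The third entry is a 5.5 kcal/mol reaction energy at ωB97M-V/def2-TZVP//B3LYP-D3(BJ)/def2-SVP in the gas phase, in electronic energy, between the reactant and the product, each at its lowest located minimum.

Now the shifts of the barrier, in that same order of levels. What does the dispersion term do? At B3LYP-D3(BJ)/def2-SVP, in electronic energy, the D3(BJ) dispersion term lowers the barrier, counted from the reactant at its lowest located minimum, by 2.1 kcal/mol. And the last level? Going from B3LYP-D3(BJ)/def2-SVP to ωB97M-V/def2-TZVP//B3LYP-D3(BJ)/def2-SVP, in electronic energy in the gas phase, moves the barrier, counted from the reactant at its lowest located minimum, by 0.2 kcal/mol, which counts as about the same.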